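`COC(=O)[CH:2]=[N+:1]=[N-:6].CC[CH:8]=[S:5]`

Five atoms make up the ring in which the bonds change, C2, N1, N6, C8 and S5, in the reaction as drawn: `COC(=O)[CH:2]=[N+:1]=[N-:6].CC[CH:8]=[S:5]>>CC[C@@H:8]1[N:6]=[N:1][C@H:2](C(=O)OC)[S:5]1`. The step drawn here, read from left to right, is a 1,3-dipolar cycloaddition of a diazo compound to a thiocarbonyl group. On the left side stand two molecules. The diazo ester `COC(=O)[CH:2]=[N+:1]=[N-:6]` carries the methyl ester group and one hydrogen on C2, and its chain of C2, N1 and N6 is drawn with a formal positive charge on N1 and a formal negative charge on N6. The thiocarbonyl partner `CC[CH:8]=[S:5]` is propanethial: C8 bears an ethyl group and one hydrogen, and S5 is joined to C8 by a double bond. On the right side stands one molecule, `CC[C@@H:8]1[N:6]=[N:1][C@H:2](C(=O)OC)[S:5]1`, with a ring of one sulfur, two nitrogens and two carbons. Two bonds form. C2-S5 is a new bond, joining the carbon that bears the ester group to the sulfur. N6-C8 is a new bond, joining the terminal nitrogen of the diazo unit to the carbon of the thiocarbonyl group. C2-N1 drops to a single bond, and S5-C8 drops to a single bond. The product carries no formal charge on N1 or N6, which stand in the ring as an azo unit between C2 and C8. C2 and C8 are each drawn as a stereocentre, with a defined configuration. Geometries, harmonic frequencies and energies are all computed at B3LYP-D3(BJ)/def2-SVP in the gas phase; a reaction energy here is the product side's energy less the reactant side's, taken between the separate, relaxed molecules of the two sides; the class is one in which two molecules become one; each species counts as an ideal gas at 1 atm, 298.15 K. In electronic energy the reaction energy is -25.4 kcal/mol, in free energy -8.0 kcal/mol: this step's correction comes to +17.4 kcal/mol. By itself the entropy term is +14.3 kcal/mol: of two molecules' translation and rotation only one molecule's is left in the product; the rest of the correction, +3.1 kcal/mol, is zero-point energy and thermal enthalpy. Class aside, over 22,021 computed steps in which two molecules become one, none larger than 28 non-hydrogen atoms, around a median of +18.1 kcal/mol, four in five of the corrections lie from +16.1 kcal/mol to +19.7 kcal/mol; where no class is known, add 18.1 kcal/mol to the electronic reaction energy and keep a margin of 2.0 kcal/mol. That margin comes from the classes counted, most of them cycloadditions, and does not hold for every class: many steps that join two molecules add only about 15 kcal/mol. Set apart as this class, 71 counted steps show a median correction of +17.6 kcal/mol, with +16.5 kcal/mol to +18.5 kcal/mol for four in five; this step lies inside that range. The finer rule puts the reaction energy in free energy of a further step of the class at its electronic reaction energy plus 17.6 kcal/mol, margin 1.1 kcal/mol (how far that range reaches from its median); what the margin covers is the correction's spread, not the error of a reaction energy. This step by the coarser rule: -7.3 kcal/mol, against -8.0 kcal/mol from the calculation, a gap of 0.7 kcal/mol, inside that rule's margin of 2.0 kcal/mol. Worked with the class's median, -25.4 kcal/mol plus 17.6 kcal/mol comes to -7.8 kcal/mol, 0.2 kcal/mol from the computed -8.0 kcal/mol, inside the class's margin of 1.1 kcal/mol; the nearer estimate is the class's.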